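`C[C:8]([CH3:5])=[CH:6]/[C:4](C)=[N:2]/c1ccccc1Cl`

A: Two methyl groups sit on C8, and C5 is one of them. C6 carries one hydrogen, C4 carries a methyl group, and N2 carries a phenyl ring with chlorine next to its point of attachment. The reaction as drawn: `C[C:8]([CH3:5])=[CH:6]/[C:4](C)=[N:2]/c1ccccc1Cl>>C[C:8](=[CH2:5])/[CH:6]=[C:4](/C)[NH:2]c1ccccc1Cl`.

B: Which bonds must change?

A: H5 must leave C5, so the H5-C5 bond breaks and the H5-N2 bond forms. C5-C8 and C6-C4 each rise to a double bond, while C8-C6 and C4-N2 each drop to a single bond. The step drawn here, read from left to right, is a [1,5] sigmatropic shift of hydrogen from a methyl group, cis to the imine carbon and facing the lone pair of nitrogen, to the nitrogen of a 1-azadiene, giving a dienamine.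

B: How hard should that be, judging from the structures alone?

A: The forecaster reasoned that the H5-C5 bond must stretch considerably in a shift of this kind. It argued that nitrogen as the acceptor should help through its lone pair and its electronegativity. It expected the extra methyl group on C8 to stabilise the developing allylic character. The forecaster concluded that the barrier should lie below that of an all-carbon shift and above that of a tautomerization aided by a partner.

B: And the product?

A: The forecaster expected the product to lie above the reactant. It reasoned that exchanging the carbon-nitrogen double bond for a carbon-carbon double bond should cost a little, and that the loss of alkene substitution should cost more. It expected diene conjugation and delocalization of the nitrogen lone pair to recover part of that cost.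

B: Then let us have the energies. On what terms are they quoted?

A: Energies are given in electronic energy at ωB97M-V/def2-TZVP//B3LYP-D3(BJ)/def2-SVP in the gas phase and a barrier is counted from the reactant at its lowest located minimum, unless something else is named. The calculation gives a barrier of 29.2 kcal/mol in electronic energy above the reactant at its lowest located minimum at ωB97M-V/def2-TZVP//B3LYP-D3(BJ)/def2-SVP in the gas phase. The blind forecast of 30.0 kcal/mol for the barrier in electronic energy above the reactant at its lowest located minimum at ωB97M-V/def2-TZVP//B3LYP-D3(BJ)/def2-SVP in the gas phase proved 0.8 kcal/mol too high, which counts as a hit.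

B: What does zero-point energy do to that figure?

A: With it, the climb comes out as a barrier of 26.5 kcal/mol in electronic energy with zero-point energy above the reactant at its lowest located minimum at ωB97M-V/def2-TZVP//B3LYP-D3(BJ)/def2-SVP in the gas phase. Next comes a barrier of 25.9 kcal/mol in enthalpy above the reactant at its lowest located minimum at ωB97M-V/def2-TZVP//B3LYP-D3(BJ)/def2-SVP in the gas phase. Free energy then brings a barrier of 27.3 kcal/mol in free energy (harmonic, 1 atm) above the reactant at its lowest located minimum at ωB97M-V/def2-TZVP//B3LYP-D3(BJ)/def2-SVP in the gas phase.

B: And the standard state?

A: It is the reference pressure or concentration at which each species is taken when a free energy is quoted. Changing it brings a barrier of 27.3 kcal/mol in free energy (harmonic, 1 M) above the reactant at its lowest located minimum at ωB97M-V/def2-TZVP//B3LYP-D3(BJ)/def2-SVP in the gas phase.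

B: What about the low modes?

A: Treated after Grimme, they bring a barrier of 27.1 kcal/mol in free energy (low modes after Grimme, 1 atm) above the reactant at its lowest located minimum at ωB97M-V/def2-TZVP//B3LYP-D3(BJ)/def2-SVP in the gas phase. At the other standard state, the entry is a barrier of 27.1 kcal/mol in free energy (low modes after Grimme, 1 M) above the reactant at its lowest located minimum at ωB97M-V/def2-TZVP//B3LYP-D3(BJ)/def2-SVP in the gas phase.

B: Is there a second place to start the count?

A: The minimum at the reactant end of the path is a starting point of its own. From there the count yields a barrier of 29.2 kcal/mol in electronic energy above the minimum at the reactant end of the path at ωB97M-V/def2-TZVP//B3LYP-D3(BJ)/def2-SVP in the gas phase.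

B: Where does the step lead?

A: The step has a reaction energy of 5.0 kcal/mol in electronic energy between the reactant and the product, each at its lowest located minimum at ωB97M-V/def2-TZVP//B3LYP-D3(BJ)/def2-SVP in the gas phase. The blind forecast of 3.0 kcal/mol for the reaction energy in electronic energy between the reactant and the product, each at its lowest located minimum at ωB97M-V/def2-TZVP//B3LYP-D3(BJ)/def2-SVP in the gas phase proved 2.0 kcal/mol too low, which counts as a hit. The path shows a reaction energy of 5.9 kcal/mol in electronic energy between the minima at the two ends of the path at ωB97M-V/def2-TZVP//B3LYP-D3(BJ)/def2-SVP in the gas phase. The calculation also holds a reaction energy of 4.1 kcal/mol in electronic energy between the minima at the two ends of the path at B3LYP-D3(BJ)/def2-SVP in the gas phase.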